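The groups on and next to the reacting atoms can be read straight off the drawing: `CC(C)/[CH:3]=[S+:2]/[O-:7].CS(=O)(=O)/[CH:9]=[CH:4]/C>>CC(C)[C@@H:3]1[S:2][O:7][C@H:4](C)[C@H:9]1S(C)(=O)=O`. As drawn, from left to right, this step is a 1,3-dipolar cycloaddition of a sulfine (a thiocarbonyl oxide) to an alkene.

In the sulfine, C3 carries an isopropyl group and one hydrogen and is double-bonded to S2. S2 has a positive formal charge, and O7, bonded to it, has a negative formal charge. Sulfur carries no further group beyond these two neighbours. In the alkene, C9 carries a methylsulfonyl group and one hydrogen, while C4 carries a methyl group and one hydrogen. The methylsulfonyl and methyl groups are drawn trans across the C9-C4 double bond, and the two ends of that alkene are therefore different.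

The drawing also pairs the ends. The carbon end of the sulfine, C3, joins the sulfonyl-bearing carbon, so C3-C9 is a new bond. The oxygen end, O7, joins the methyl-bearing carbon, so O7-C4 is the second new bond. C3-S2 drops to a single bond, and C9-C4 drops to a single bond. At the saddle point the reacting atoms C3, S2, O7, C4 and C9 form a ring of five atoms, and the transition state is the exo one.

What is new in the product is a saturated ring of five atoms with sulfur and oxygen as neighbours. Both formal charges are gone, and C3, C4 and C9 are each drawn as a defined stereocentre, with the isopropyl, methyl and methylsulfonyl groups as ring substituents.

Counted from the complex of the two partners: electronic energies, gas phase, geometries from B3LYP-D3(BJ)/def2-SVP throughout. The barriers here count from the complex to which the two molecules first bind: at B3LYP-D3(BJ)/def2-SVP it lies 16.0 kcal/mol below them, and from them the barrier would read -0.2 kcal/mol, a negative number. The depth of the complex is no sharp number here: in a double-zeta basis close partners borrow each other's basis functions, and that lowers both the complex and the transition state by a few kcal/mol against the separated molecules. Between B3LYP-D3(BJ)/def2-SVP and B3LYP-D3(BJ)/def2-TZVP this step's barrier moves by +6.2 kcal/mol: from 15.8 kcal/mol to 22.0 kcal/mol. The class's own record, 450 steps computed alike: a median move of +5.7 kcal/mol, eight of ten from +4.5 kcal/mol to +6.9 kcal/mol: this step lies inside that span. What to allow for on a next step of this class computed alike: 1.2 kcal/mol around the barrier at B3LYP-D3(BJ)/def2-SVP with the class's median added, as in eight of ten or more of these steps. For this step the sum is 21.5 kcal/mol and the barrier at B3LYP-D3(BJ)/def2-TZVP 22.0 kcal/mol: 0.5 kcal/mol apart, within the allowance; without the median added the miss is 6.2 kcal/mol; this step is itself among the 450 steps counted.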